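`C/[N+:2]([O-:5])=[CH:1]/C1CC1.c1cc([C:3]#[CH:4])co1`

One group separates these two reactions: the group on C1 is a cyclopropyl ring in one member and a 4-fluorophenyl ring in the other. Everything else is shared: the methyl group on N2, the oxygen O5, and the alkyne partner with its furan ring on C3. The cyclopropyl member is drawn as `C/[N+:2]([O-:5])=[CH:1]/C1CC1.c1cc([C:3]#[CH:4])co1>>C[N:2]1[O:5][CH:4]=[C:3](c2ccoc2)[C@@H:1]1C1CC1`, the 4-fluorophenyl member as `C/[N+:2]([O-:5])=[CH:1]/c1ccc(F)cc1.c1cc([C:3]#[CH:4])co1>>C[N:2]1[O:5][CH:4]=[C:3](c2ccoc2)[C@H:1]1c1ccc(F)cc1`.

The drawings show what has to happen. Two bonds form, C1-C3 and O5-C4, and the product holds a ring of five atoms: C1, N2, O5, C4 and C3. C1-N2, drawn double, drops to a single bond, and C3-C4 is drawn triple on the left and double on the right. The changed group sits directly on C1, an atom that gains a bond. O5 stands two bonds away from C1, by way of N2. What does the swap do to the barrier? Which of the new bonds responds at the transition state? Where does each reaction end?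

Start with the height of the barrier. Here the level is ωB97M-V/def2-TZVP//B3LYP-D3(BJ)/def2-SVP in the gas phase, energies are told in electronic energy and a barrier is measured from the separated molecules, save where something else is named. In the calculation, from the cyclopropyl member to the 4-fluorophenyl member the barrier in electronic energy above the separated molecules at ωB97M-V/def2-TZVP//B3LYP-D3(BJ)/def2-SVP in the gas phase goes up by 2.1 kcal/mol, from 14.0 kcal/mol to 16.1 kcal/mol.

Now the transition state of each member, where the reacting atoms form a ring of five atoms. The bond orders are of Wiberg's kind, in the IAO basis and the charges are IAO charges, at B3LYP-D3(BJ)/def2-SVP. The bond that the change touches directly is C1-C3, with the group on one of its two atoms. How much of its change has it made, and what charge do its atoms carry? The two members are about the same in the share of its change in bond order that C1-C3 has made, the charge on C1 and the charge on C3, all at the transition state.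

That leaves O5-C4, the other new bond. How much of its change stands at the saddle point in each member? The share of its change in bond order that O5-C4 has made at the transition state of the 4-fluorophenyl member, 38%, is larger than that at the transition state of the cyclopropyl member, 32%. Within the cyclopropyl member, how do the two new bonds compare? O5-C4 and C1-C3 are about equally far along at the transition state of the cyclopropyl member.

The two atoms of that bond carry charges of their own. On the carbon side, the charge on C4 at the transition state of the cyclopropyl member, -0.15 e, is more negative than that at the transition state of the 4-fluorophenyl member, -0.12 e. On the oxygen side the calculation places -0.42 e on O5 at the transition state of the cyclopropyl member, next to -0.40 e on O5 at the transition state of the 4-fluorophenyl member.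

How far along the path do these saddle points stand? The transition state is early in both members.

Where does each reaction end, once the ring is closed? The reaction energy in electronic energy between the separate, relaxed molecules of the two sides at ωB97M-V/def2-TZVP//B3LYP-D3(BJ)/def2-SVP in the gas phase for the 4-fluorophenyl member, -46.9 kcal/mol, is higher than that for the cyclopropyl member, -49.8 kcal/mol.

One pair of barriers remains, from the method that supplied the geometries. With that method alone, the barrier in electronic energy above the separated molecules at B3LYP-D3(BJ)/def2-SVP in the gas phase for the cyclopropyl member, 9.5 kcal/mol, is lower than that for the 4-fluorophenyl member, 11.7 kcal/mol.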